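`C[N-:1][N+:8]#[C:3]C(F)(F)F.C[C:5](c1ccoc1)=[O:9]`

Two bonds have to be made, C3-O9 and N1-C5, in the reaction as drawn: `C[N-:1][N+:8]#[C:3]C(F)(F)F.C[C:5](c1ccoc1)=[O:9]>>C[N:1]1[N:8]=[C:3](C(F)(F)F)[O:9][C@@:5]1(C)c1ccoc1`. No bond has to be broken outright.

The step drawn here, read from left to right, is a 1,3-dipolar cycloaddition of a nitrile imine to a carbonyl group.

What does the nitrile imine bring? Its labelled structure is `C[N-:1][N+:8]#[C:3]C(F)(F)F`. N1 bears a methyl group and a formal negative charge. N8, its neighbour, bears a formal positive charge and is joined by a triple bond to C3, and C3 bears a trifluoromethyl group.

What does the carbonyl partner bring? It is a ketone, `C[C:5](c1ccoc1)=[O:9]`. C5 is joined by a double bond to O9 and bears a methyl group and a furan ring. The furan ring is attached through a ring carbon that has no bond to the ring oxygen.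

What stands on the product side? There is one molecule, `C[N:1]1[N:8]=[C:3](C(F)(F)F)[O:9][C@@:5]1(C)c1ccoc1`, and it carries no formal charges. It contains a new five-membered ring, which runs N1, N8, C3, O9, C5 and closes back to N1.

Which atoms does each new bond join? N1-C5 joins the negatively charged nitrogen to the carbonyl carbon. C3-O9 joins the carbon of the triple bond to the carbonyl oxygen.

What becomes of the multiple bonds? O9-C5 drops to a single bond. C3-N8, triple in the nitrile imine, is a double bond in the product.

What is new at C5? This carbon now bears four different groups: N1, O9, the methyl group and the furan ring. The product is drawn with one definite configuration there.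

The comparison is of electronic energies in the gas phase; by reaction energy is meant the difference between the separate, relaxed molecules of the two sides; the two levels differ in how the energy is computed, not in the structures: the geometries are those of B3LYP-D3(BJ)/def2-SVP. From B3LYP-D3(BJ)/def2-SVP to B3LYP-D3(BJ)/def2-TZVP this step's reaction energy goes from -48.0 kcal/mol to -40.1 kcal/mol; that is a shift of +7.9 kcal/mol. For this class (67 counted steps), shifts run from +5.2 kcal/mol to +7.9 kcal/mol in eight cases of ten, with a median of +6.4 kcal/mol; among those counted, this step lies at the upper end of that span. With a further step of this class in hand, add 6.4 kcal/mol to the value at B3LYP-D3(BJ)/def2-SVP, and the result estimates that step's reaction energy at B3LYP-D3(BJ)/def2-TZVP; 1.5 kcal/mol is the margin (how far that span reaches from its median); it is the shift's spread that the margin measures: how near either level comes to the true value is another matter. For this step the rule yields -48.0 kcal/mol plus 6.4 kcal/mol, that is -41.6 kcal/mol; at B3LYP-D3(BJ)/def2-TZVP the calculation gives -40.1 kcal/mol; the two values lie 1.5 kcal/mol apart, inside the margin. On the same geometries the more reliable ωB97M-V/def2-TZVP gives this step a reaction energy of -53.9 kcal/mol.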